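Before trusting any barrier, look at what is drawn. In `C[N:7](O)[C:1](=O)C[C:9](N)=[O:8]` the nitrogen N7 carries a methyl group and a hydroxyl group and is bonded to the carbonyl carbon C1. One methylene group separates C1 from C9, the carbon of a primary amide, which bears an amino group and the double-bonded oxygen O8. In the product `C[N:7](O)[C@:9]1(N)C[C:1](=O)[O:8]1` N7 stands on C9, and O8 is joined to C1, so the drawn product holds a four-membered ring made of C9, the methylene carbon, C1 and O8.

What has to happen for that? N7-C9 forms and C1-O8 forms, while N7-C1 breaks and C9-O8 drops to a single bond. At the saddle point the reacting atoms N7, C1, O8 and C9 form a ring of four atoms.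

What must be fixed before any energy means something? The convention: unless something else is named, an energy here is an electronic energy at B3LYP-D3(BJ)/def2-SVP in the gas phase, and a barrier is counted from the minimum at the reactant end of the path. The saddle point and the minima on both sides of it were optimised at B3LYP-D3(BJ)/def2-SVP, and each further level enters as a single point on those structures.

How far does the barrier of this one step depend on the level that is named with it? Which way does each change of level go, and by how much? The levels are taken one after another. To begin with the same level without its added term, going from B3LYP-D3(BJ)/def2-SVP to B3LYP/def2-SVP//B3LYP-D3(BJ)/def2-SVP, in electronic energy in the gas phase, raises the barrier, counted from the minimum at the reactant end of the path, by 1.2 kcal/mol. For the next level in the row, going from B3LYP-D3(BJ)/def2-SVP to M06-2X/def2-TZVP//B3LYP-D3(BJ)/def2-SVP, in electronic energy in the gas phase, lowers the barrier, counted from the minimum at the reactant end of the path, by 1.7 kcal/mol. For the remaining one, going from B3LYP-D3(BJ)/def2-SVP to ωB97M-V/def2-TZVP//B3LYP-D3(BJ)/def2-SVP, in electronic energy in the gas phase, lowers the barrier, counted from the minimum at the reactant end of the path, by 4.0 kcal/mol.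

How high, then, is the climb itself in each case? On the set of optimised structures, the barrier in electronic energy above the minimum at the reactant end of the path in the gas phase, always with the saddle point and the minima on both sides as optimised at B3LYP-D3(BJ)/def2-SVP, comes to 74.3 kcal/mol at B3LYP-D3(BJ)/def2-SVP, 75.4 kcal/mol at B3LYP/def2-SVP, 72.6 kcal/mol at M06-2X/def2-TZVP and 70.2 kcal/mol at ωB97M-V/def2-TZVP.

And where does the product end of the path lie? At the geometry's own level the step has a 29.7 kcal/mol reaction energy in electronic energy between the minima at the two ends of the path at B3LYP-D3(BJ)/def2-SVP in the gas phase. Next in the row stands a 29.8 kcal/mol reaction energy in electronic energy between the minima at the two ends of the path at B3LYP/def2-SVP//B3LYP-D3(BJ)/def2-SVP in the gas phase. The third entry is a 23.5 kcal/mol reaction energy in electronic energy between the minima at the two ends of the path at M06-2X/def2-TZVP//B3LYP-D3(BJ)/def2-SVP in the gas phase. The row closes with a 22.3 kcal/mol reaction energy in electronic energy between the minima at the two ends of the path at ωB97M-V/def2-TZVP//B3LYP-D3(BJ)/def2-SVP in the gas phase.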